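Which bonds change in the step `N[C:9](=[O:5])[CH:7](N)[CH:3]=O>>N/[C:9]([O:5][CH:3]=O)=[CH:7]\N`, and what does its barrier say for a further step of its class? C3-O5 has to be made and C7-C3 has to be broken. What changes in this step is this: a carbon-oxygen bond forms, a carbon-carbon bond breaks, a carbon-carbon single bond becomes a double bond and a carbon-oxygen double bond becomes a single bond; the class of this step holds steps that start from one molecule, taken from two public data sets and computed anew, that share one pattern of such changes with it. The class takes in which changing bonds share an atom and leaves out all else in a structure; in size the members go up to 10 non-hydrogen atoms.

The reactant is an open chain of three carbons: an amide joined through its carbonyl carbon to a carbon that also carries an aldehyde group. C9 is the amide carbon; it bears an amino group and holds O5 by a double bond. C7 is the middle carbon, with one hydrogen and a second amino group, bonded to both C9 and C3. C3 is the aldehyde carbon, with its hydrogen and its own doubly bonded oxygen, a different atom from O5. This formyl unit is bound to C7 in the reactant and to O5 in the product. At the saddle point C3, O5, C9 and C7 make up the ring of four reacting atoms. The product is the formate ester of an enol, also an open chain: C7-C9 rises to a double bond, C9-O5 drops to a single bond, and O5 bridges C9 and C3. C9 now bears its amino group and O5, C7 bears its hydrogen and amino group, and as drawn the two amino groups stand cis across the double bond.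

In this class one molecule passes through the saddle point; level, geometries and harmonic frequencies: B3LYP-D3(BJ)/def2-SVP; an ideal gas, 298.15 K, 1 atm; barriers count from the minimum at the reactant end of the path. From electronic to Gibbs free energy a barrier adds three changes: zero-point energy, thermal enthalpy, and entropy times minus the temperature. This step's barrier is 54.1 kcal/mol in electronic energy and 52.8 kcal/mol in free energy: a correction of -1.3 kcal/mol. Among 244 steps of this class the correction runs from -3.2 kcal/mol to -0.4 kcal/mol in four cases of five, with -1.8 kcal/mol as its median; the step told here lies inside that range. An estimate for a further step of the class: its electronic barrier with 1.8 kcal/mol taken off, give or take 1.4 kcal/mol; at least four counted steps in five bear that out. Here: 54.1 kcal/mol less 1.8 kcal/mol leaves 52.3 kcal/mol, against 52.8 kcal/mol computed: 0.5 kcal/mol apart, inside the margin.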